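What do the two sides of this step look like, atom by atom, and which bonds change between them?

Read the drawing from the groups on the reacting atoms: `C[C@:9]1(c2ccccc2F)[CH2:8][C:4](=O)[O:7]1>>C[C:9](c1ccccc1F)=[O:7].O=[C:4]=[CH2:8]`. As drawn, from left to right, this step is a [2+2] cycloreversion of a beta-lactone to a ketene and a carbonyl compound.

The molecule on the left is a beta-lactone, a four-membered ring of three carbons and one oxygen. In that ring, C9 is bonded to C8 and O7, and it also carries a methyl group and a fluorophenyl group, with the fluorine on the aromatic carbon next to the point of attachment. C9 is drawn as a stereocentre. C8 is a methylene carbon lying between C9 and C4. C4 is the carbonyl carbon of the lactone, and its bond to the ring oxygen O7 closes the ring.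

On the right stand two separate molecules. The ketone `C[C:9](=[O:7])c1ccccc1F` contains C9 and O7, and C9 is no stereocentre there. The ketene `[CH2:8]=[C:4]=O` contains C8 and C4, and the carbonyl oxygen of the lactone stays on C4 as the ketene oxygen.

Two bonds break: C8-C9 and O7-C4. No pair of atoms that was unbonded on the left is bonded on the right. C9-O7 rises to a double bond, the carbonyl of the ketone. C8-C4 rises to a double bond, the carbon-carbon bond of the ketene.

Throughout this class one molecule becomes two; everything here is at B3LYP-D3(BJ)/def2-SVP in the gas phase, the geometries and harmonic frequencies too; a reaction energy here is the product side's energy less the reactant side's, taken between the separate, relaxed molecules of the two sides. The correction of this step is -4.9 kcal/mol: its reaction energy is 27.1 kcal/mol in electronic energy and 22.2 kcal/mol with zero-point energy. The correction is a change in zero-point energy, the energy that every vibration keeps even at absolute zero: one molecule ends as two, so some vibrations have turned into free motion, and the product side holds less zero-point energy. Over all 8,144 computed steps in which one molecule becomes two, whatever their class, none larger than 24 non-hydrogen atoms, the middle one of the corrections is -3.8 kcal/mol; four in five stay between -5.0 kcal/mol and -2.4 kcal/mol; for any such step of a class not counted here: take 3.8 kcal/mol off its electronic reaction energy; margin 1.4 kcal/mol. For the 167 steps counted in this class alone the correction has a median of -5.1 kcal/mol and spans -5.8 kcal/mol to -4.6 kcal/mol in four cases of five; this step's own correction lies inside that range. For a further step of the class: take 5.1 kcal/mol off its electronic reaction energy to obtain the one with zero-point energy; margin 0.7 kcal/mol (how far that range reaches from its median); neither margin says how accurate a reaction energy is at this level: each measures the spread of the correction. On this step, by the count of molecules alone, 27.1 kcal/mol less 3.8 kcal/mol gives 23.3 kcal/mol, 1.1 kcal/mol from the computed 22.2 kcal/mol: inside the count's margin of 1.4 kcal/mol. With the class's median instead, 27.1 kcal/mol less 5.1 kcal/mol makes 22.0 kcal/mol, 0.2 kcal/mol away from the computed 22.2 kcal/mol, inside the class's margin of 0.7 kcal/mol; here the class's rule comes nearer.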